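`Fc1ccccc1[C@H:2]1[CH:8]=[CH:7][S:6]1`

Look at C2 first. It carries one hydrogen and an aryl ring, a benzene ring with fluorine on the carbon next to the one bonded to C2. C2 is also bonded to C8 and to the sulfur S6, and it is a stereocentre as drawn. C8 and C7 each carry one hydrogen and share the double bond of the ring, and S6 links C7 back to C2. The ring has four atoms: C2, C8, C7 and S6.

The step as drawn is `Fc1ccccc1[C@H:2]1[CH:8]=[CH:7][S:6]1>>Fc1ccccc1/[CH:2]=[CH:8]/[CH:7]=[S:6]`.

As drawn, from left to right, this step is a four-electron ring opening of a 2H-thiete.

S6-C2 breaks, S6-C7 rises to a double bond, C8-C2 gains double-bond character, and C7-C8 drops to a single bond. Nothing in the aryl ring is drawn to change. The product is an open chain that runs from C2 through C8 and C7 to S6, with a double bond at each end of the chain.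

How high is the barrier to this opening? When somebody hands me one computed barrier, I want to know what that number stands for. Does it move with the kind of energy quoted? From which point is it counted?

The terms come first: unless something else is named, an energy here is an electronic energy at ωB97M-V/def2-TZVP on geometries from B3LYP-D3(BJ)/def2-SVP in the gas phase and a barrier is counted from the reactant at its lowest located minimum. On that footing the calculation finds a barrier that comes to 22.2 kcal/mol in electronic energy above the reactant at its lowest located minimum at ωB97M-V/def2-TZVP//B3LYP-D3(BJ)/def2-SVP in the gas phase.

Now the other kinds of energy, one at a time. Zero-point energy comes next, and the step then shows a barrier that comes to 21.4 kcal/mol in electronic energy with zero-point energy above the reactant at its lowest located minimum at ωB97M-V/def2-TZVP//B3LYP-D3(BJ)/def2-SVP in the gas phase. Enthalpy brings a barrier that comes to 21.2 kcal/mol in enthalpy above the reactant at its lowest located minimum at ωB97M-V/def2-TZVP//B3LYP-D3(BJ)/def2-SVP in the gas phase. The harmonic treatment of free energy brings a barrier that comes to 21.7 kcal/mol in free energy (harmonic, 1 atm) above the reactant at its lowest located minimum at ωB97M-V/def2-TZVP//B3LYP-D3(BJ)/def2-SVP in the gas phase.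

The treatment of low modes after Grimme gives each vibration an entropy between that of a harmonic oscillator and that of a free rotor, closer to the rotor the softer the vibration, while zero-point energy and enthalpy stay harmonic. Treated that way, the step has a barrier that comes to 21.6 kcal/mol in free energy (low modes after Grimme, 1 atm) above the reactant at its lowest located minimum at ωB97M-V/def2-TZVP//B3LYP-D3(BJ)/def2-SVP in the gas phase. The barrier, counted from the reactant at its lowest located minimum, moves by 0.6 kcal/mol when free energy (low modes after Grimme, 1 atm) takes the place of electronic energy at B3LYP-D3(BJ)/def2-SVP in the gas phase: the two values count as about the same.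

The standard state is the last thing to vary. The harmonic treatment there comes out with a barrier that comes to 21.7 kcal/mol in free energy (harmonic, 1 M) above the reactant at its lowest located minimum at ωB97M-V/def2-TZVP//B3LYP-D3(BJ)/def2-SVP in the gas phase. The low-mode treatment comes out with a barrier that comes to 21.6 kcal/mol in free energy (low modes after Grimme, 1 M) above the reactant at its lowest located minimum at ωB97M-V/def2-TZVP//B3LYP-D3(BJ)/def2-SVP in the gas phase.

The count can also start somewhere else, because the minimum at the reactant end of the path is a starting point of its own. From there the step has a barrier that comes to 22.3 kcal/mol in electronic energy above the minimum at the reactant end of the path at ωB97M-V/def2-TZVP//B3LYP-D3(BJ)/def2-SVP in the gas phase.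

That leaves where the step leads, the open chain set against the ring. The step has a reaction energy that comes to -12.4 kcal/mol in electronic energy between the minima at the two ends of the path at B3LYP-D3(BJ)/def2-SVP in the gas phase. It also has a reaction energy that comes to -4.3 kcal/mol in electronic energy between the minima at the two ends of the path at ωB97M-V/def2-TZVP//B3LYP-D3(BJ)/def2-SVP in the gas phase.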